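Look at the reaction as drawn: `O=c1o[cH:9][cH:1][cH:7][c:8]1Cl.CN(C)C(=O)[C:6]#[CH:3]>>CN(C)C(=O)[C:6]1=[CH:3][C@:8]2(Cl)C(=O)O[C@H:9]1[CH:1]=[CH:7]2`. Take the ring partner, `O=c1o[cH:9][cH:1][cH:7][c:8]1Cl`. C8 carries the chlorine and stands next to the ring carbonyl carbon. C9 carries a hydrogen and is bonded to the ring oxygen. C9, C1, C7 and C8 form an unbroken chain of four ring carbons, with C8 and C9 at its ends, and the ring oxygen and the carbonyl carbon close the ring between them. Now the other partner, `CN(C)C(=O)[C:6]#[CH:3]`. C6 carries the dimethylamide group, and C3 is the terminal carbon with its hydrogen.

As drawn, from left to right, this step is a Diels-Alder reaction of a 2-pyrone with an alkyne.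

Two bonds form, C8-C3 and C9-C6. Read the product and you see C8 and C9 as bridgeheads, joined by three bridges of two atoms each: C3 and C6, C7 and C1, and the carbonyl carbon with the ring oxygen. Inside the old ring, C7-C1 rises to a double bond. C8-C7 drops to a single bond, and so does C1-C9. C3-C6 is a triple bond in the alkyne and a double bond in the product.

From here on, energies are given in electronic energy at B3LYP-D3(BJ)/def2-SVP in the gas phase, unless something else is named, and a barrier is counted from the complex of the two partners. By bond order is meant the Wiberg bond order in the IAO basis. Three things are open now: where the reacting atoms stand along the path, where the transition state lies, and how high it is.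

Take C8-C3 and C9-C6 on the climb. How far apart are these atoms there? At 26% of the stretch of the path in which the bonds change the electronic energy at B3LYP-D3(BJ)/def2-SVP in the gas phase is 24.0 kcal/mol above the complex of the two partners, with C8-C3 at 2.36 Å (bond order 0.17), C9-C6 at 2.35 Å (0.17).

Where does the transition state lie? The transition state lies at 42% of the stretch of the path in which the bonds change. And how high is it? The calculation gives a 27.1 kcal/mol barrier in electronic energy above the complex of the two partners at B3LYP-D3(BJ)/def2-SVP in the gas phase. Beside it stands a 27.6 kcal/mol barrier in electronic energy above the complex of the two partners at ωB97M-V/def2-TZVP//B3LYP-D3(BJ)/def2-SVP in the gas phase.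

How far have the bond changes come at that point? Judged by how far the bond changes have come at the transition state, 35% on average (under 40% early, over 60% late), the transition state is early; the per cent of the stretch says where it lies on the way, which is another measure. The path runs in one stage.

Turn now to C3 and C6, the alkyne carbons, and to their new partners C8 and C9. Where do C8-C3 and C9-C6 stand on the way down? At 49% of the stretch of the path in which the bonds change the electronic energy at B3LYP-D3(BJ)/def2-SVP in the gas phase is 26.4 kcal/mol above the complex of the two partners, with C8-C3 at 2.14 Å (bond order 0.43), C9-C6 at 2.09 Å (0.45). At 49% of that stretch the path is not yet at its end: the energy there lies 49.8 kcal/mol above the minimum at the product end of the path. The calculation finds a reaction energy of -23.4 kcal/mol in electronic energy between the minima at the two ends of the path at B3LYP-D3(BJ)/def2-SVP in the gas phase.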